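`CC(C)[C@@H:3](C1CCC1)[C:2](=O)[N:5]=[N+:1]=[N-:9]`

The carbon C3 carries an isopropyl group, a cyclobutyl ring and one hydrogen. Next to it stands the carbonyl carbon C2, which bears the azide group through N5, and N1 and N9 complete that group. The reaction as drawn is `CC(C)[C@@H:3](C1CCC1)[C:2](=O)[N:5]=[N+:1]=[N-:9]>>CC(C)[C@@H:3](C1CCC1)[N:5]=[C:2]=O.[N:1]#[N:9]`. The step drawn here, read from left to right, is a Curtius rearrangement. Reading across the two sides, C3-C2 breaks, C3-N5 forms and N5-N1 breaks, while C2-N5 rises to a double bond. N1 and N9 leave as dinitrogen.

The forecaster reasoned that migration and loss of dinitrogen would happen in a single step, so that no free nitrene would form. The forecaster reasoned that a branched carbon like C3 should migrate more readily than a methyl group or an unbranched chain. The forecaster thought that C3 could carry partial positive charge during the shift. The forecaster concluded that the barrier should sit below that of a simple primary chain. For the overall balance, the forecaster reasoned that the very strong triple bond of dinitrogen and the cumulated isocyanate group should outweigh the cost of the carbon-carbon bond and the weak nitrogen-nitrogen bond. The forecaster argued that releasing a diatomic from one molecule should push the step further toward the products.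

How high is the climb? What follows is electronic energy at ωB97M-V/def2-TZVP on geometries from B3LYP-D3(BJ)/def2-SVP in the gas phase wherever nothing else is named, with each barrier counted from the reactant at its lowest located minimum. For this step the calculation gives a barrier of 25.6 kcal/mol in electronic energy above the reactant at its lowest located minimum at ωB97M-V/def2-TZVP//B3LYP-D3(BJ)/def2-SVP in the gas phase. As for the height of the climb, the blind forecast of 27.0 kcal/mol for the barrier in electronic energy above the reactant at its lowest located minimum at ωB97M-V/def2-TZVP//B3LYP-D3(BJ)/def2-SVP in the gas phase lies 1.4 kcal/mol over the calculated value and counts as a hit.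

That bare number is only the first kind of energy. Zero-point energy is the vibrational energy that a molecule keeps even in its lowest vibrational state, and bare electronic energy leaves it out. With this term included, the saddle point stands at a barrier of 22.7 kcal/mol in electronic energy with zero-point energy above the reactant at its lowest located minimum at ωB97M-V/def2-TZVP//B3LYP-D3(BJ)/def2-SVP in the gas phase. Turning to enthalpy, the calculation arrives at a barrier of 23.1 kcal/mol in enthalpy above the reactant at its lowest located minimum at ωB97M-V/def2-TZVP//B3LYP-D3(BJ)/def2-SVP in the gas phase. Free energy brings a barrier of 22.3 kcal/mol in free energy (harmonic, 1 atm) above the reactant at its lowest located minimum at ωB97M-V/def2-TZVP//B3LYP-D3(BJ)/def2-SVP in the gas phase. Treating the low modes differently yields a barrier of 22.3 kcal/mol in free energy (low modes after Grimme, 1 atm) above the reactant at its lowest located minimum at ωB97M-V/def2-TZVP//B3LYP-D3(BJ)/def2-SVP in the gas phase. A change of standard state yields a barrier of 22.3 kcal/mol in free energy (harmonic, 1 M) above the reactant at its lowest located minimum at ωB97M-V/def2-TZVP//B3LYP-D3(BJ)/def2-SVP in the gas phase. With both changes made, the step has a barrier of 22.3 kcal/mol in free energy (low modes after Grimme, 1 M) above the reactant at its lowest located minimum at ωB97M-V/def2-TZVP//B3LYP-D3(BJ)/def2-SVP in the gas phase.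

The starting point of the count is a choice of its own. A second start gives the step a barrier of 25.5 kcal/mol in electronic energy above the minimum at the reactant end of the path at ωB97M-V/def2-TZVP//B3LYP-D3(BJ)/def2-SVP in the gas phase.

The last question is where the step leads. The smaller basis gives a -48.0 kcal/mol reaction energy in electronic energy between the minima at the two ends of the path at B3LYP-D3(BJ)/def2-SVP in the gas phase. The path ends with a -55.6 kcal/mol reaction energy in electronic energy between the minima at the two ends of the path at ωB97M-V/def2-TZVP//B3LYP-D3(BJ)/def2-SVP in the gas phase. The separated products show a -54.9 kcal/mol reaction energy in electronic energy between the separate, relaxed molecules of the two sides at ωB97M-V/def2-TZVP//B3LYP-D3(BJ)/def2-SVP in the gas phase. The blind forecast of -38.0 kcal/mol for the reaction energy in electronic energy between the separate, relaxed molecules of the two sides at ωB97M-V/def2-TZVP//B3LYP-D3(BJ)/def2-SVP in the gas phase lies 16.9 kcal/mol over the calculated value.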